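Notes to self on what "the barrier" means for this cycloaddition. Start from the drawings. The dipole `C[C:7]#[N+:2][O-:8]` carries a methyl group on C7, which is triply bonded to N2, and N2 bears the formal positive charge next to the negatively charged O8. The alkene partner `C/[CH:4]=[CH:6]/C=O` has a methyl group on C4 and the aldehyde group on C6. C7-C4 forms and O8-C6 forms, so a five-membered ring closes in the product `C[C:7]1=[N:2][O:8][C@@H:6](C=O)[C@@H:4]1C`. The C7-N2 bond drops to a double bond, and C4-C6 drops to a single bond. At the transition state the reacting atoms form a ring of five atoms, and the aldehyde's carbonyl group is s-cis to the reacting C4-C6 double bond.

Before any number, the blind forecast. The forecaster reasoned that the dipole is electron-rich and that the aldehyde makes the alkene electron-poor, so the climb should stay small. It expected the methyl group on C4 to add some resistance where the new carbon-carbon bond is made. It also expected the loss of conjugation to cost something. For the reaction energy the forecaster argued that pi bonds are traded for two sigma bonds in a ring, so a large release of energy should result.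

Convention for the energies: unless something else is named, an energy here is an electronic energy at ωB97M-V/def2-TZVP on geometries from B3LYP-D3(BJ)/def2-SVP in the gas phase, and a barrier is counted from the separated molecules. The saddle point then stands at a barrier of 13.8 kcal/mol in electronic energy above the separated molecules at ωB97M-V/def2-TZVP//B3LYP-D3(BJ)/def2-SVP in the gas phase. On that number, the blind forecast of 13.0 kcal/mol for the barrier in electronic energy above the separated molecules at ωB97M-V/def2-TZVP//B3LYP-D3(BJ)/def2-SVP in the gas phase lies 0.8 kcal/mol under the calculated value and counts as a hit. For the product side, the calculation finds a reaction energy in electronic energy between the separate, relaxed molecules of the two sides at ωB97M-V/def2-TZVP//B3LYP-D3(BJ)/def2-SVP in the gas phase that comes to -44.0 kcal/mol. The blind forecast of -40.0 kcal/mol for the reaction energy in electronic energy between the separate, relaxed molecules of the two sides at ωB97M-V/def2-TZVP//B3LYP-D3(BJ)/def2-SVP in the gas phase lies 4.0 kcal/mol over the calculated value.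

Now the kinds of energy. Zero-point energy is the vibrational energy that a molecule keeps even in its ground vibrational state, and it differs between reactants and saddle point. As for its effect, going from electronic energy to electronic energy with zero-point energy at B3LYP-D3(BJ)/def2-SVP in the gas phase raises the barrier, counted from the separated molecules, by 1.2 kcal/mol. For the next kind, going from electronic energy to enthalpy at B3LYP-D3(BJ)/def2-SVP in the gas phase moves the barrier, counted from the separated molecules, by 0.5 kcal/mol, which counts as about the same. The free-energy step is the one to remember: going from electronic energy to free energy (harmonic, 1 atm) at B3LYP-D3(BJ)/def2-SVP in the gas phase raises the barrier, counted from the separated molecules, by 12.7 kcal/mol. With the other treatment of the low modes, going from electronic energy to free energy (low modes after Grimme, 1 atm) at B3LYP-D3(BJ)/def2-SVP in the gas phase raises the barrier, counted from the separated molecules, by 13.1 kcal/mol. Changing the standard state as well, going from electronic energy to free energy (low modes after Grimme, 1 M) at B3LYP-D3(BJ)/def2-SVP in the gas phase raises the barrier, counted from the separated molecules, by 11.2 kcal/mol. The number to write down at this end of the ladder is a barrier of 25.1 kcal/mol in free energy (low modes after Grimme, 1 M) above the separated molecules at ωB97M-V/def2-TZVP//B3LYP-D3(BJ)/def2-SVP in the gas phase.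

Then the starting point of the count. The two partners can form a complex ahead of the saddle point, and from there the same saddle point shows a barrier of 17.7 kcal/mol in electronic energy above the complex of the two partners at ωB97M-V/def2-TZVP//B3LYP-D3(BJ)/def2-SVP in the gas phase. In the same free energy, the complex as zero leaves a barrier of 19.9 kcal/mol in free energy (low modes after Grimme, 1 M) above the complex of the two partners at ωB97M-V/def2-TZVP//B3LYP-D3(BJ)/def2-SVP in the gas phase. At the level of the geometries, counted from the complex of the two partners the barrier in electronic energy at B3LYP-D3(BJ)/def2-SVP in the gas phase is 5.7 kcal/mol higher than counted from the separated molecules. The depth of the complex is no sharp number here: in a double-zeta basis close partners borrow each other's basis functions, and that lowers both the complex and the transition state by a few kcal/mol against the separated molecules.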